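Let us put the step on the board: `O=[C:3]=[C:8](F)F.CC(C)(C)[C:4]#[CH:9]>>CC(C)(C)[C:4]1=[CH:9][C:8](F)(F)[C:3]1=O`. Two bonds have to be made, C8-C9 and C3-C4, and none is marked to break outright. C8-C3, the double bond of the ketene unit, drops to a single bond. C4-C9 goes from a triple bond to the double bond of the new ring. C3 keeps its oxygen, C8 keeps its two fluorines, and C4 keeps its tert-butyl group. The product carries a four-membered ring. The step drawn here, read from left to right, is a [2+2] cycloaddition of a ketene with an alkyne to a cyclobutenone.

Now, how high is the barrier of this step? And when we say "the barrier", which kind of energy do we mean, and counted from where? We settle our convention for the board: energies are given in electronic energy at ωB97M-V/def2-TZVP//B3LYP-D3(BJ)/def2-SVP in the gas phase, unless something else is named, and a barrier is counted from the separated molecules. With that, the calculation finds a 6.1 kcal/mol barrier in electronic energy above the separated molecules at ωB97M-V/def2-TZVP//B3LYP-D3(BJ)/def2-SVP in the gas phase.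

We walk along the kinds of energy, one at a time. Next on the board comes a 6.7 kcal/mol barrier in electronic energy with zero-point energy above the separated molecules at ωB97M-V/def2-TZVP//B3LYP-D3(BJ)/def2-SVP in the gas phase.

The heat of activation is the heat taken up at constant pressure in reaching the saddle point. For our step we write down a 6.2 kcal/mol barrier in enthalpy above the separated molecules at ωB97M-V/def2-TZVP//B3LYP-D3(BJ)/def2-SVP in the gas phase. Going from electronic energy to enthalpy at B3LYP-D3(BJ)/def2-SVP in the gas phase moves the barrier, counted from the separated molecules, by 0.1 kcal/mol, which counts as about the same.

Then we turn to free energy, where the computed value is an 18.1 kcal/mol barrier in free energy (harmonic, 1 atm) above the separated molecules at ωB97M-V/def2-TZVP//B3LYP-D3(BJ)/def2-SVP in the gas phase. Going from electronic energy to free energy (harmonic, 1 atm) at B3LYP-D3(BJ)/def2-SVP in the gas phase raises the barrier, counted from the separated molecules, by 12.0 kcal/mol.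

What happens when we change the treatment of the low modes? We get an 18.9 kcal/mol barrier in free energy (low modes after Grimme, 1 atm) above the separated molecules at ωB97M-V/def2-TZVP//B3LYP-D3(BJ)/def2-SVP in the gas phase.

And the standard state? The harmonic treatment now carries a 16.2 kcal/mol barrier in free energy (harmonic, 1 M) above the separated molecules at ωB97M-V/def2-TZVP//B3LYP-D3(BJ)/def2-SVP in the gas phase. The low-mode treatment on that standard state carries a 17.0 kcal/mol barrier in free energy (low modes after Grimme, 1 M) above the separated molecules at ωB97M-V/def2-TZVP//B3LYP-D3(BJ)/def2-SVP in the gas phase.

So far every count has begun at the separated molecules. The two partners also form a complex, and that complex is a starting point of its own. From there the calculation has a 9.3 kcal/mol barrier in electronic energy above the complex of the two partners at ωB97M-V/def2-TZVP//B3LYP-D3(BJ)/def2-SVP in the gas phase. The same zero in free energy carries a 12.0 kcal/mol barrier in free energy (harmonic, 1 atm) above the complex of the two partners at ωB97M-V/def2-TZVP//B3LYP-D3(BJ)/def2-SVP in the gas phase.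

How far apart do the two zeros lie when we go back to the geometry calculation? Counted from the complex of the two partners the barrier in electronic energy at B3LYP-D3(BJ)/def2-SVP in the gas phase is 5.5 kcal/mol higher than counted from the separated molecules. The depth of the complex is no sharp number here: in a double-zeta basis close partners borrow each other's basis functions, and that lowers both the complex and the transition state by a few kcal/mol against the separated molecules.

Where does the step lead? The step shows a -71.4 kcal/mol reaction energy in electronic energy between the minima at the two ends of the path at ωB97M-V/def2-TZVP//B3LYP-D3(BJ)/def2-SVP in the gas phase. The geometry calculation gives a -69.5 kcal/mol reaction energy in electronic energy between the minima at the two ends of the path at B3LYP-D3(BJ)/def2-SVP in the gas phase.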